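How far apart do two kinds of calculation put the barrier of this step, and what do I allow for on a next step of the same sort?

Let us begin with the drawing: `[H]/[N:1]=[CH:6]/[N:9](O)[CH3:2]>>O/[N:9]=[CH:6]/[NH:1][CH3:2]`. N9 carries a hydroxy group and a methyl group, whose carbon is C2. N1 carries one hydrogen, and C6, the carbon between the two nitrogens, also carries one hydrogen. A carbon-nitrogen bond forms, a carbon-nitrogen bond breaks, a carbon-nitrogen single bond becomes a double bond and a carbon-nitrogen double bond becomes a single bond: this step and the other members of its class, steps that start from one molecule, taken from two public data sets and computed anew, share this pattern of bonds. Membership goes by the changing bonds and by which of them share an atom, not by what else the molecule bears; the largest member has 9 non-hydrogen atoms.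

Now take the reactant as a molecule. It is an open chain of three atoms, N1, C6 and N9, with a double bond between N1 and C6 and a single bond between C6 and N9. The hydroxy group and the methyl group both hang on the same nitrogen at the end of that chain, while the other nitrogen is bare but for its hydrogen. In this step the methyl group changes nitrogen: C2-N9 breaks and C2-N1 forms. N9-C6 rises to a double bond, and C6-N1 drops to a single bond. At the saddle point the reacting atoms C2, N1, C6 and N9 form a ring of four atoms. The product is new in its two nitrogens: N1 now bears the methyl group and a hydrogen, and N9 bears the hydroxy group and a double bond to C6.

The geometries come from B3LYP-D3(BJ)/def2-SVP; the barriers, electronic energies in the gas phase, count from the minimum at the reactant end of the path. At M06-2X/def2-TZVP this step's barrier is 78.2 kcal/mol, at ωB97M-V/def2-TZVP 75.6 kcal/mol: a move by -2.6 kcal/mol. Of its class 83 steps are computed alike: for them that move has a median of -1.7 kcal/mol, and eight of ten lie between -2.7 kcal/mol and -1.2 kcal/mol: this step lies inside that span. For a next step of this class computed alike: add the class's median to the barrier at M06-2X/def2-TZVP and allow for 1.0 kcal/mol: in eight of ten or more of these steps the sum lay that near the barrier at ωB97M-V/def2-TZVP. Left as it stands, this step's 78.2 kcal/mol at M06-2X/def2-TZVP lies 2.6 kcal/mol from its barrier at ωB97M-V/def2-TZVP; once the median is added the distance is 0.9 kcal/mol (the sum: 76.5 kcal/mol): within the allowance. This step belongs to the 83 steps counted.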